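The drawing `C[C:2](N[NH:1][C:3](C)=O)=[O:4]>>C[C:2]1([O:4][C:3](C)=O)N[NH:1]1` shows a hydrazine with an acetyl group on each nitrogen, so C2 and C3 are both carbonyl carbons, each carrying a methyl group and each joined to one end of the nitrogen-nitrogen bond.

A carbon-nitrogen bond forms, a carbon-oxygen bond forms, a carbon-nitrogen bond breaks and a carbon-oxygen double bond becomes a single bond: this pattern the step shares with the other members of its class, steps that start from one molecule, all from two public data sets, all recomputed alike.

For the class it counts which bonds change and which of them share an atom, nothing else in the molecule; no member has more than 9 non-hydrogen atoms.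

O4 is the carbonyl oxygen on C2, and the unlabelled nitrogen holds that acetyl group and one hydrogen. N1 holds one hydrogen and the acetyl group of C3. The two halves of the reactant are alike as drawn, and only the labels tell them apart. C2 and N1 stand one nitrogen apart, while O4 and C3 are the two far ends of the chain of reacting atoms. N1-C3 breaks and C3-O4 forms, so the acetyl group of C3 passes from N1 to O4. N1-C2 forms as well, and C2-O4 drops to a single bond. At the saddle point N1, C2, O4 and C3 form a ring of four atoms. The product has a new three-membered ring of C2 and the two nitrogens. C2 now bears the methyl group and O4 outside that ring, and O4 links it to C3, the carbonyl carbon of an acetate ester.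

Both barriers are electronic energies in the gas phase, counted from the minimum at the reactant end of the path, on geometries from B3LYP-D3(BJ)/def2-SVP.

At B3LYP/def2-SVP this step's barrier is 71.6 kcal/mol, at B3LYP-D3(BJ)/def2-SVP 71.2 kcal/mol: a move by -0.4 kcal/mol.

That move has a median of -0.3 kcal/mol in its class (109 steps computed alike) and runs from -0.9 kcal/mol to +0.7 kcal/mol in eight of ten: this step lies inside that span.

The class's median move is small, -0.3 kcal/mol, so it is the allowance that counts; what carries over to a next step computed alike is the barrier at B3LYP/def2-SVP plus the class's median, with an allowance of 1.0 kcal/mol, as an estimate of the barrier at B3LYP-D3(BJ)/def2-SVP: eight of ten or more of the counted steps lay inside.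

This step's own two misses: 0.4 kcal/mol with nothing added, 0.1 kcal/mol with the median added (71.3 kcal/mol against 71.2 kcal/mol); the second is within the allowance.

This step is one of the 109 steps counted.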